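Student: When a triazine meets an alkyne and dinitrogen comes off, which bonds change, and how does the reaction run?

Tutor: Read the bonds off the drawn reaction, `FC(F)[c:9]1nc[cH:2][n:7][n:8]1.COc1cccc([C:5]#[CH:3])c1>>COc1cccc(-[c:5]2[cH:2]cn[c:9](C(F)F)[cH:3]2)c1.[N:7]#[N:8]`: C9-C3 and C2-C5 form, C9-N8 and N7-C2 break. Let us take the partners one at a time. The ring of `FC(F)[c:9]1nc[cH:2][n:7][n:8]1` has six atoms. C9 carries the difluoromethyl group and is bonded to N8; C2 carries a hydrogen and is bonded to N7; N7 and N8 are bonded to each other, and the remaining two ring positions are a nitrogen and a carbon bearing hydrogen. C9 and C2 stand opposite each other in the ring. In `[CH:3]#[C:5]c1cccc(OC)c1` the triple bond joins C5 and C3: C5 carries the methoxyphenyl ring and C3 carries a hydrogen. So C3 bonds to C9 and C5 bonds to C2, which places the difluoromethyl group and the methoxyphenyl ring on the new ring of `COc1cccc(-[c:5]2[cH:2]cn[c:9](C(F)F)[cH:3]2)c1`, while N7 and N8 leave as `N#N`. In `COc1cccc(-[c:5]2[cH:2]cn[c:9](C(F)F)[cH:3]2)c1` C3 stands between C9 and C5.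

The step drawn here, read from left to right, is a Diels-Alder reaction of a triazine or pyridazine with an alkyne in which dinitrogen leaves in the same kinetic step. From the saddle point the path followed at this level leads down to the aromatic ring and dinitrogen and passes the bicyclic adduct's geometry without stopping at a minimum.

What remains open lies along the path, and we walk it from the reactant end to the product end. For the numbers ahead, what follows is electronic energy at B3LYP-D3(BJ)/def2-SVP in the gas phase, with each barrier counted from the complex of the two partners, wherever nothing else is named. Where I quote bonds, the bond orders are of Wiberg's kind, in the IAO basis and the charges are IAO charges.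

Where does the transition state lie? The transition state is reached at 14% of the stretch of the path in which the bonds change. Keep your eye on C9 and C3, then on C2 and C5, and on the ring bonds C9-N8 and N7-C2: once 14% of the stretch of the path in which the bonds change lies behind, the electronic energy at B3LYP-D3(BJ)/def2-SVP in the gas phase has come to 27.2 kcal/mol above the complex of the two partners; C9-C3 measures 2.04 Å (bond order 0.41), C2-C5 measures 2.34 Å (0.26), C9-N8 measures 1.39 Å (1.20), N7-C2 measures 1.37 Å (1.31).

How high is the barrier? In the calculation it is a barrier of 27.2 kcal/mol above the complex of the two partners, in electronic energy at B3LYP-D3(BJ)/def2-SVP in the gas phase. Beside it stands a barrier of 27.8 kcal/mol above the complex of the two partners, in electronic energy at ωB97M-V/def2-TZVP//B3LYP-D3(BJ)/def2-SVP in the gas phase.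

How far have the bond changes come at the transition state? Judged by how far the bond changes have come at the transition state, 19% on average (under 40% early, over 60% late), the transition state is early; the per cent of the stretch says where it lies on the way, which is another measure.

Now the four bonds by name: do C9-C3, C2-C5, C9-N8 and N7-C2 change together or one after the other? Along the path C9-N8 lags behind C9-C3, and along the path N7-C2 lags behind C2-C5. For the pair on the ring, along the path C9-N8 and N7-C2 change together. On the forming side, C9-C3 reaches half of its change at 23% of the stretch of the path in which the bonds change, and C2-C5 reaches half of its change at 31% of that stretch. On the breaking side, C9-N8 reaches half of its change at 69% of that stretch, and N7-C2 reaches half of its change at 70% of that stretch. The path runs in two stages through a single transition state, with no minimum between them.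

Turn now to C9-N8 and N7-C2: once 49% of the stretch of the path in which the bonds change lies behind, the electronic energy at B3LYP-D3(BJ)/def2-SVP in the gas phase has come to 16.4 kcal/mol below the complex of the two partners; C9-C3 measures 1.51 Å (bond order 1.00), C2-C5 measures 1.52 Å (0.98), C9-N8 measures 1.58 Å (0.83), N7-C2 measures 1.57 Å (0.86). The path goes on beyond the point at 49% of that stretch: the energy there is still 77.2 kcal/mol above the minimum at the product end of the path. The path as a whole has a reaction energy that comes to -93.6 kcal/mol between the minima at the two ends of the path, in electronic energy at B3LYP-D3(BJ)/def2-SVP in the gas phase.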